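Two bonds decide this step: in `C/[CH:6]=[C:7](c1ccccc1)/[CH:5]=[CH:4]\[CH3:8]>>C[CH2:6]/[C:7](c1ccccc1)=[CH:5]\[CH:4]=[CH2:8]`, H8-C8 breaks and H8-C6 forms. H8 travels from C8, the carbon of the methyl group on C4, to C6, which carries the other methyl group. C7 carries the phenyl group and keeps it. The carbon chain has to answer that move. C8-C4 rises to a double bond and C5-C7 rises to a double bond. C4-C5 drops to a single bond and C7-C6 drops to a single bond.

The step drawn here, read from left to right, is a [1,5]-sigmatropic hydrogen shift.

I commit to that reading and turn to the energy. How high is the saddle point? What becomes of that number when the kind of energy changes? What becomes of it when the level changes on the same geometries? What does a solvent do to it?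

I need a setting before I quote anything. The setting, unless another is named: electronic energy, ωB97M-V/def2-TZVP//B3LYP-D3(BJ)/def2-SVP, the gas phase, with a barrier measured from the reactant at its lowest located minimum. The calculation places this hydrogen shift at a barrier that comes to 38.7 kcal/mol in electronic energy above the reactant at its lowest located minimum at ωB97M-V/def2-TZVP//B3LYP-D3(BJ)/def2-SVP in the gas phase.

Now I change the kind of energy, one step at a time. Zero-point energy goes in, and I write down a barrier that comes to 36.2 kcal/mol in electronic energy with zero-point energy above the reactant at its lowest located minimum at ωB97M-V/def2-TZVP//B3LYP-D3(BJ)/def2-SVP in the gas phase.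

The enthalpy of activation is the enthalpy of the saddle point minus that of the reactant, with zero-point and thermal vibrational energy included. For this step I note a barrier that comes to 35.4 kcal/mol in enthalpy above the reactant at its lowest located minimum at ωB97M-V/def2-TZVP//B3LYP-D3(BJ)/def2-SVP in the gas phase.

Free energy comes now, and I get a barrier that comes to 37.2 kcal/mol in free energy (harmonic, 1 atm) above the reactant at its lowest located minimum at ωB97M-V/def2-TZVP//B3LYP-D3(BJ)/def2-SVP in the gas phase. I treat the low modes the other way and have a barrier that comes to 37.0 kcal/mol in free energy (low modes after Grimme, 1 atm) above the reactant at its lowest located minimum at ωB97M-V/def2-TZVP//B3LYP-D3(BJ)/def2-SVP in the gas phase. The standard state is my last switch here. I note a barrier that comes to 37.2 kcal/mol in free energy (harmonic, 1 M) above the reactant at its lowest located minimum at ωB97M-V/def2-TZVP//B3LYP-D3(BJ)/def2-SVP in the gas phase. Beside it I put a barrier that comes to 37.0 kcal/mol in free energy (low modes after Grimme, 1 M) above the reactant at its lowest located minimum at ωB97M-V/def2-TZVP//B3LYP-D3(BJ)/def2-SVP in the gas phase.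

Next I hold the structures still and change the level. Keeping the structures of the saddle point and of the minima on both sides as B3LYP-D3(BJ)/def2-SVP gave them, the barrier in electronic energy above the reactant at its lowest located minimum in the gas phase is 35.2 kcal/mol at B3LYP-D3(BJ)/def2-SVP, 38.5 kcal/mol at M06-2X/def2-TZVP, 37.2 kcal/mol at ωB97X-D/def2-SVP and 38.7 kcal/mol at ωB97M-V/def2-TZVP.

I set two of these against the level that made the geometries. From B3LYP-D3(BJ)/def2-SVP to M06-2X/def2-TZVP//B3LYP-D3(BJ)/def2-SVP the barrier, counted from the reactant at its lowest located minimum, rises by 3.3 kcal/mol; both barriers are in electronic energy in the gas phase. From B3LYP-D3(BJ)/def2-SVP to ωB97X-D/def2-SVP//B3LYP-D3(BJ)/def2-SVP the barrier, counted from the reactant at its lowest located minimum, rises by 2.0 kcal/mol; both barriers are in electronic energy in the gas phase.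

One question remains open. Going from the gas phase to a conductor-like polarizable continuum model of acetonitrile at B3LYP-D3(BJ)/def2-SVP, in electronic energy, moves the barrier, counted from the reactant at its lowest located minimum, by 0.3 kcal/mol: the two values count as about the same. Going from the gas phase to the SMD (solvation model based on density) continuum model of acetonitrile at B3LYP-D3(BJ)/def2-SVP, in electronic energy, moves the barrier, counted from the reactant at its lowest located minimum, by 0.4 kcal/mol: the two values count as about the same.

Then the second pair. Going from the gas phase to a conductor-like polarizable continuum model of toluene at B3LYP-D3(BJ)/def2-SVP, in electronic energy, moves the barrier, counted from the reactant at its lowest located minimum, by 0.2 kcal/mol: the two values count as about the same. Going from the gas phase to the SMD (solvation model based on density) continuum model of toluene at B3LYP-D3(BJ)/def2-SVP, in electronic energy, moves the barrier, counted from the reactant at its lowest located minimum, by 0.2 kcal/mol: the two values count as about the same.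

Where does the step lead? The path shows a 2.9 kcal/mol reaction energy in electronic energy between the minima at the two ends of the path at B3LYP-D3(BJ)/def2-SVP in the gas phase. It also shows a 2.8 kcal/mol reaction energy in electronic energy between the minima at the two ends of the path at ωB97M-V/def2-TZVP//B3LYP-D3(BJ)/def2-SVP in the gas phase.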